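The forecaster could see the structures of this step, which bonds change and what was asked; it could see no number of the calculation. The reaction is `CN(CCN([c:9]1[cH:1][cH:3]c(C#N)cc1)n1cnnc1)S(=O)(c1ccc(cc1)O)=O.[CH3:4]>>c1(ccc(cc1)O)S(=O)(N(C)CCN(n1cnnc1)[C:9]1[C@H:1]([CH:3]C(=CC=1)C#N)[CH3:4])=O`. What happens here is an attack of a small carbon radical on a carbon of a six-membered aromatic ring.

What do the structures show? The substrate carries a six-membered aromatic ring with a cyano group on one carbon. On the opposite carbon, C9, sits a nitrogen that bears a triazole ring and a chain reaching a sulfonyl group. C1 is a ring carbon that carries a hydrogen and is bonded to C9 and C3. The methyl radical has its carbon labelled C4. In the product C1 carries C4 as well, so C1-C4 is the new bond. C1-C3 and C9-C1 are drawn there as single bonds.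

How high should the barrier be? The forecaster reasoned that no bond would break fully in this step. It expected the barrier to come mainly from beginning to disturb the aromatic ring. The forecaster judged that the cyano group would give the adduct little direct help. It thought the nitrogen beside C1 would be a weakened donor. The forecaster argued that the substituent on that nitrogen would roughly cancel the small electronic help. The forecaster concluded that the barrier should stay close to that of a methyl radical adding to an unsubstituted aromatic ring.

How long should the new bond be at the transition state? The forecaster reasoned that forming it should be exothermic overall. It expected an early transition state because of that. It concluded that C1-C4 should stay long there, beyond a normal single bond.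

Now the calculation. For what comes next, energies are gas-phase electronic energy, measured from the separated molecules. The neural network potential OrbMol v2 produced both geometries and energies. For the methyl radical adding at C1, the calculation gives a barrier of 6.9 kcal/mol. The blind guess of 7.0 kcal/mol for the barrier came out 0.1 kcal/mol too high. A single starting conformer stands behind the barrier.

How do the two sides of the step compare? The computed step has a reaction energy of -18.3 kcal/mol, between the isolated, relaxed molecules of both sides.

What happens to the ring bonds at C1? The optimised structures have C1-C3 measuring 1.38 Å at the path's reactant end and C9-C1 measuring 1.40 Å in the path's first minimum. Then come C1-C3 measuring 1.40 Å in the transition state and C9-C1 measuring 1.42 Å at the transition state. Then come C1-C3 measuring 1.50 Å at the product end and C9-C1 measuring 1.50 Å at the path's end.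

That leaves the new bond, the one between the methyl carbon and the ring. The geometries show C1-C4 at 1.55 Å at the product end of the path and C1-C4 measuring 2.20 Å in the transition state. The forecast of 2.30 Å for C1-C4 came out 0.10 Å too long. The potential was fitted to ωB97M-V/def2-TZVPD. The energy of the separated reactants was raised by four tenths of a kcal/mol, a shift fitted to DFT on steps of this kind.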